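What does the step `COc1ccc([C:3]#[N+:6][S-:9])cc1.[CH:5]#[CH:7]>>COc1ccc(-[c:3]2[n:6][s:9][cH:7][cH:5]2)cc1` do to its atoms and bonds, and what does its calculation offer for a further step of the same class?

C3 of `COc1ccc([C:3]#[N+:6][S-:9])cc1` carries a para-methoxyphenyl group, and its other neighbour is N6, which is joined in turn to S9, the end of the chain; N6 bears a formal plus charge and S9 a formal minus charge. The partner, `[CH:5]#[CH:7]`, is acetylene, whose carbons C5 and C7 each carry one hydrogen and nothing else. The step drawn here, read from left to right, is a 1,3-dipolar cycloaddition of a nitrile sulfide to an alkyne. The product `COc1ccc(-[c:3]2[cH:5][cH:7][s:9][n:6]2)cc1` is a neutral five-membered ring, an isothiazole, with the para-methoxyphenyl group on the ring carbon next to nitrogen. No bond is gone outright: C3-N6 and C5-C7, drawn triple on the left, stand as ring bonds on the right. Two bonds are new on the product side: C3-C5 forms between the carbon bearing the aryl group and one acetylene carbon, and S9-C7 forms between the sulfur and the other acetylene carbon, closing the ring.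

A reaction energy is the difference between the separate, relaxed molecules of the two sides; the two levels differ in how the energy is computed, not in the structures: the geometries are those of B3LYP-D3(BJ)/def2-SVP; the energies are electronic, in the gas phase. For this step the calculation gives a reaction energy of -81.6 kcal/mol at B3LYP-D3(BJ)/def2-SVP and of -78.8 kcal/mol at B3LYP-D3(BJ)/def2-TZVP, a shift of +2.8 kcal/mol. Within the class, over 396 counted steps, the shift has a median of +3.0 kcal/mol, eight of ten from +1.8 kcal/mol to +4.3 kcal/mol; this step is among those counted and lies inside that span. For a further step in this class, the reaction energy at B3LYP-D3(BJ)/def2-TZVP is estimated as the one at B3LYP-D3(BJ)/def2-SVP plus 3.0 kcal/mol; 1.3 kcal/mol is the margin, that span's farthest reach from its median; such a margin covers the move from one level to the other and says nothing of the error left at the second. This step by the rule: -81.6 kcal/mol plus 3.0 kcal/mol comes to -78.6 kcal/mol, against -78.8 kcal/mol at B3LYP-D3(BJ)/def2-TZVP; the difference, 0.2 kcal/mol, is inside the margin.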